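In the reactant `[CH:5]1=[CH:3][C@H:1](C2CC2)O[CH2:4]1`, C1 carries the cyclopropyl group, one hydrogen (H1) and the ring oxygen, and it is joined to the alkene carbon C3. On the other side of that oxygen stands C4, a methylene carbon, which holds H4 and is joined to the alkene carbon C5. The two hydrogens that leave therefore stand on the two ring carbons bonded to oxygen, and the cyclopropyl group stands directly on one of the reacting atoms.

The step drawn here, read from left to right, is a loss of dihydrogen from a five-membered ring (a 1,4-elimination across the ring).

The bonds H1-C1 and C4-H4 break, and the new bond H1-H4 forms. In the ring, C1-C3 rises to a double bond, C5-C4 rises to a double bond, and C3-C5 drops to a single bond. The products are `c1coc(C2CC2)c1` and dihydrogen.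

How high is the saddle point that separates these structures? And once that height is stated, what becomes of it as the bare electronic energy gives way to the other kinds of energy? Which way does each correction go, and how large is it? A barrier is a quantity with a definition attached, and the definition comes before any value. Barriers are counted from the reactant at its lowest located minimum; unless something else is named they are given in electronic energy, in the gas phase, at ωB97M-V/def2-TZVP//B3LYP-D3(BJ)/def2-SVP.

On that footing the step has a barrier of 53.0 kcal/mol in electronic energy above the reactant at its lowest located minimum at ωB97M-V/def2-TZVP//B3LYP-D3(BJ)/def2-SVP in the gas phase. This electronic figure is where the comparison starts.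

Zero-point energy is the vibrational energy that a molecule retains even in its lowest vibrational state. Including that term at both ends of the step gives a barrier of 48.2 kcal/mol in electronic energy with zero-point energy above the reactant at its lowest located minimum at ωB97M-V/def2-TZVP//B3LYP-D3(BJ)/def2-SVP in the gas phase. Expressed as a shift, going from electronic energy to electronic energy with zero-point energy at B3LYP-D3(BJ)/def2-SVP in the gas phase lowers the barrier, counted from the reactant at its lowest located minimum, by 4.8 kcal/mol.

The next kind of energy is the enthalpy. For this quantity the step shows a barrier of 47.9 kcal/mol in enthalpy above the reactant at its lowest located minimum at ωB97M-V/def2-TZVP//B3LYP-D3(BJ)/def2-SVP in the gas phase. As a shift, going from electronic energy to enthalpy at B3LYP-D3(BJ)/def2-SVP in the gas phase lowers the barrier, counted from the reactant at its lowest located minimum, by 5.1 kcal/mol.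

Free energy comes after that, beginning with its harmonic form. The step then carries a barrier of 48.5 kcal/mol in free energy (harmonic, 1 atm) above the reactant at its lowest located minimum at ωB97M-V/def2-TZVP//B3LYP-D3(BJ)/def2-SVP in the gas phase. Stated as a shift, going from electronic energy to free energy (harmonic, 1 atm) at B3LYP-D3(BJ)/def2-SVP in the gas phase lowers the barrier, counted from the reactant at its lowest located minimum, by 4.5 kcal/mol.

How do the low modes enter this figure? With their treatment changed, the calculation places the step at a barrier of 48.6 kcal/mol in free energy (low modes after Grimme, 1 atm) above the reactant at its lowest located minimum at ωB97M-V/def2-TZVP//B3LYP-D3(BJ)/def2-SVP in the gas phase. The matching shift is a clause of its own: going from electronic energy to free energy (low modes after Grimme, 1 atm) at B3LYP-D3(BJ)/def2-SVP in the gas phase lowers the barrier, counted from the reactant at its lowest located minimum, by 4.4 kcal/mol.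

The standard state remains as the final variable, and it applies to both free energies. For the harmonic treatment the step has a barrier of 48.5 kcal/mol in free energy (harmonic, 1 M) above the reactant at its lowest located minimum at ωB97M-V/def2-TZVP//B3LYP-D3(BJ)/def2-SVP in the gas phase. As a shift, going from electronic energy to free energy (harmonic, 1 M) at B3LYP-D3(BJ)/def2-SVP in the gas phase lowers the barrier, counted from the reactant at its lowest located minimum, by 4.5 kcal/mol. With the Grimme treatment of the low modes, the step has a barrier of 48.6 kcal/mol in free energy (low modes after Grimme, 1 M) above the reactant at its lowest located minimum at ωB97M-V/def2-TZVP//B3LYP-D3(BJ)/def2-SVP in the gas phase. Here too the shift can be stated: going from electronic energy to free energy (low modes after Grimme, 1 M) at B3LYP-D3(BJ)/def2-SVP in the gas phase lowers the barrier, counted from the reactant at its lowest located minimum, by 4.4 kcal/mol.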